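Notes to self on one step, forecast first, calculation second.

The forecaster saw the structures, the bonds that change, the level, the medium and what was asked, and it saw no number from the calculation. The reaction as drawn: `[CH3:9][OH:8].FC(F)[C:3](c1cccc(C(F)(F)F)c1)=[O:7]>>[CH2:9]=[O:8].FC(F)[C@H:3](c1cccc(C(F)(F)F)c1)[OH:7]`. As drawn, from left to right, this step is an uncatalysed transfer of two hydrogens from an alcohol to a carbonyl group. Partner A is `[CH3:9][OH:8]`, which bears H9, H8, O8 and C9, and partner B is `[O:7]=[C:3](c1cccc(C(F)(F)F)c1)C(F)F`, which bears C3 and O7.

Reading the drawing: partner A is a single carbon and a single oxygen, with C9 carrying three hydrogens and O8 carrying one. In partner B, C3 is double-bonded to O7. C3 also carries a difluoromethyl group and a benzene ring, and that ring has a trifluoromethyl group in the meta position. H9 moves from C9 to C3, and H8 moves from O8 to O7. So H9-C3 and H8-O7 form, while H9-C9 and O8-H8 break. C9-O8 rises to a double bond, and C3-O7 drops to a single bond.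

The forecaster reasoned that stretching two bonds to hydrogen at once should be expensive with no metal or acid at the carbonyl. It also judged C9 a poor hydride donor. The forecaster argued that the two fluorinated groups should pull electron density away from C3 and make it a much better hydride acceptor than an ordinary aryl ketone. It concluded that the barrier should come out below those of unactivated cases, and it guessed one figure above the complex of the two partners. For the transition state, the forecaster pictured the forming bond to C3 as somewhat longer than a normal bond from carbon to hydrogen. It expected the transfer between the two oxygens to be softer and more advanced, with H8 close to O7. It expected the activated ketone to offset the cost of making formaldehyde, and it reasoned that a step close to thermoneutral should have a central transition state.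

Now the calculation. Unless something else is named, an energy here is an electronic energy at ωB97M-V/def2-TZVP on geometries from B3LYP-D3(BJ)/def2-SVP in the gas phase, and a barrier is counted from the complex of the two partners.

How high is the climb from the complex? On the geometries optimised at B3LYP-D3(BJ)/def2-SVP, the saddle point's and those of the minima on both sides, the barrier in electronic energy above the complex of the two partners in the gas phase comes to 32.5 kcal/mol at B3LYP-D3(BJ)/def2-SVP, 36.9 kcal/mol at M06-2X/6-31G(d), 35.2 kcal/mol at M06-2X/def2-TZVP, 36.5 kcal/mol at ωB97X-D/6-311+G(d,p) and 36.8 kcal/mol at ωB97M-V/def2-TZVP. The blind forecast of 40.0 kcal/mol for the barrier in electronic energy above the complex of the two partners at ωB97M-V/def2-TZVP//B3LYP-D3(BJ)/def2-SVP in the gas phase was 3.2 kcal/mol too high. The step as a whole carries a reaction energy of 0.8 kcal/mol in electronic energy between the minima at the two ends of the path at ωB97M-V/def2-TZVP//B3LYP-D3(BJ)/def2-SVP in the gas phase.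

Next, the geometry of the saddle point, beginning on the carbon side of the transfer. The optimised structure has H9-C3 at 1.35 Å at the transition state. The forecast of 1.40 Å for H9-C3 was 0.05 Å too long, which counts as a hit.

Over on the oxygen side, the new bond appears with H8-O7 at 1.17 Å. The forecast of 1.20 Å for H8-O7 was 0.03 Å too long, which counts as a hit.

The breaking bonds need their reference values as well. They start from H9-C9 at 1.11 Å at the reactant end of the path and O8-H8 at 0.97 Å. The same two bonds then show H9-C9 at 1.34 Å at the transition state and O8-H8 at 1.21 Å. The forming bonds finish with H9-C3 at 1.11 Å at the product end of the path and H8-O7 at 0.97 Å.

Lengths alone leave the electrons out, so charges and bond orders come next. The bond orders are of Wiberg's kind, in the IAO basis and the charges are IAO charges, at B3LYP-D3(BJ)/def2-SVP. Partner A has given up 0.24 e of charge at the transition state, and partner B has taken up 0.24 e of charge at the transition state. On partner B, the calculation sets C3 with a charge of 0.34 e at the reactant end of the path beside C3 with a charge of 0.22 e at the transition state. On partner A, it sets C9 with a charge of -0.16 e at the reactant end of the path beside C9 with a charge of 0.01 e at the transition state.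

For the bonds to the moving hydrogens, the bond order of H9-C3 at the transition state, 0.45, and that of H8-O7, 0.46, are about the same. On the bonds being given up, the bond order of H9-C9 at the transition state, 0.46, and that of O8-H8, 0.41, are about the same. The two carbon-oxygen bonds show a C9-O8 bond order of 1.35 at the transition state and a C3-O7 bond order of 1.27.

How far along is all this? The four forming and breaking bonds have made 52% of their change in bond order on average. The computed structure also has a synchronicity of 0.98 at the transition state. At the transition state, H9-C3, H8-O7, H9-C9 and O8-H8 are about equally far along. Along the path the bonds change in one stage. The blind forecast that the transition state would be central holds: this is a central transition state.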